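The forecaster had the drawn structures, the list of bonds that change, and the method to be used. It had no energy, no length and no bond order from any calculation.

What the drawings show is quickly told. To fix the names, partner A is `[CH2:1]=[CH:3][C:7](=[CH2:6])F`, which bears C1, C3, C6 and C7, and partner B is `[O:5]=[CH:2]c1cccs1`, which bears C2 and O5. C7 carries the fluorine and sits between C3 and C6. C2 carries the thiophene ring. In the product, `F[C:7]1=[CH:3][CH2:1][C@H:2](c2cccs2)[O:5][CH2:6]1`, a six-membered ring with one oxygen has closed. C1-C2 forms and C6-O5 forms. C3-C7 rises to a double bond, while C1-C3, C7-C6 and C2-O5 each drop to a single bond. The reacting atoms form a ring of six atoms at the transition state, and the path studied is the endo one.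

The forecaster reasoned that the two new bonds differ in character. It thought that the carbonyl carbon would be the eager end of the aldehyde, so the carbon-carbon bond should be the tighter of the two at the transition state. The forecaster argued that C6 would be a poor partner for the oxygen because the neighbouring carbon bears fluorine, so that bond was expected to stay long. On the barrier, the forecaster judged that an aldehyde with no acid to help it should be a reluctant partner. It reasoned that giving up the carbon-oxygen double bond would be only partly repaid at the top of the climb, and that the thiophene ring would steady the starting aldehyde. The forecaster thought that fluorine would do nothing much to help the diene. With one bond tight and the other long, the forecaster judged that the transition state should count as central.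

Now to the optimised saddle point, beginning with geometry. The carbon-carbon contact comes out as C1-C2 measuring 2.08 Å at the transition state, against C1-C2 measuring 1.53 Å at the product end of the path. The blind forecast of 2.05 Å for C1-C2 at the transition state is 0.03 Å shorter than the calculated value and counts as a hit. The other new bond appears as C6-O5 measuring 1.94 Å, to be set beside C6-O5 measuring 1.41 Å at the product end of the path. For this carbon-oxygen distance, the blind forecast of 2.45 Å for C6-O5 at the transition state is 0.51 Å longer than the calculated value.

Lengths of bonds between different elements are awkward to set side by side, and bond orders help here. A word on definitions: bond orders are Wiberg bond orders in the IAO basis and charges are IAO charges, at B3LYP-D3(BJ)/def2-SVP. In the calculation, the bond order of C1-C2 at the transition state, 0.45, and that of C6-O5, 0.43, are about the same. The bonds inside the two partners show a bond order of 1.42 for C3-C7 at the transition state, a bond order of 1.39 for C1-C3 and a bond order of 1.37 for C7-C6. The carbonyl shows a bond order of 1.37 for C2-O5. The computed structure also carries a synchronicity of 0.99 at the transition state, and the path runs in one stage. Counted as progress, the two forming bonds have made 45% of their change in bond order on average at the transition state. On where the saddle point lies along the way, the blind forecast that the transition state would be central holds: the transition state is central.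

What does it cost to get there? The convention comes before any energy: what follows is electronic energy at ωB97M-V/def2-TZVP on geometries from B3LYP-D3(BJ)/def2-SVP in the gas phase wherever nothing else is named, with each barrier counted from the separated molecules. Bending the two molecules into their saddle-point shapes has a price, and the electronic distortion energy of partner A at B3LYP-D3(BJ)/def2-SVP in the gas phase, 29.7 kcal/mol, is larger than that of partner B, 14.3 kcal/mol. Set against that is an electronic interaction energy of -18.6 kcal/mol between the two distorted partners at the transition state at B3LYP-D3(BJ)/def2-SVP in the gas phase. On the geometry level itself one finds a barrier in electronic energy above the separated molecules at B3LYP-D3(BJ)/def2-SVP in the gas phase that comes to 25.5 kcal/mol. The ring closure as a whole has a reaction energy in electronic energy between the separate, relaxed molecules of the two sides at ωB97M-V/def2-TZVP//B3LYP-D3(BJ)/def2-SVP in the gas phase that comes to -21.4 kcal/mol. The refined energy yields a barrier in electronic energy above the separated molecules at ωB97M-V/def2-TZVP//B3LYP-D3(BJ)/def2-SVP in the gas phase that comes to 30.9 kcal/mol. The blind forecast of 27.5 kcal/mol for the barrier in electronic energy above the separated molecules at ωB97M-V/def2-TZVP//B3LYP-D3(BJ)/def2-SVP in the gas phase lies 3.4 kcal/mol under the calculated value.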